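The reaction as drawn is `C[CH:3]=[C:2]=O.O=[N+]([O-])c1cccc([CH:1]=[O:8])c1>>C[C@H:3]1[C:2](=O)[O:8][C@@H:1]1c1cccc([N+](=O)[O-])c1`. On one side, C3 carries a methyl group and one hydrogen and is double-bonded to C2, the central carbon of the ketene, which also bears the ketene oxygen. On the other side, C1 is the aldehyde carbon: it carries one hydrogen and a benzene ring, and a nitro group stands meta to it on that ring. O8 is the aldehyde oxygen, double-bonded to C1. Two bonds form, C3-C1 and C2-O8. C3-C2 drops to a single bond, and C1-O8 drops to a single bond. The product holds a four-membered ring with one oxygen in it. In that ring C3 keeps the methyl group, C1 keeps the nitrophenyl group, and C2 keeps its carbonyl oxygen.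

As drawn, from left to right, this step is a [2+2] cycloaddition of a ketene with a carbonyl compound to a beta-lactone.

The forecaster reasoned that charge separation would build up on the way to the saddle point. It argued that the gas phase would offer neither catalyst nor polar solvent to ease that separation. The forecaster expected the barrier to reflect this lack of help. The forecaster reasoned that swapping the two double bonds for an ester and a new carbon-carbon bond should be strongly favourable. It expected the closing of the four-membered ring to cost a part of that gain, and it expected the net result to be clearly downhill.

How high, then, is the saddle point? The level is ωB97M-V/def2-TZVP//B3LYP-D3(BJ)/def2-SVP in the gas phase and the energies are given in electronic energy, unless something else is named; a barrier is counted from the separated molecules. The calculation finds a barrier of 23.0 kcal/mol in electronic energy above the separated molecules at ωB97M-V/def2-TZVP//B3LYP-D3(BJ)/def2-SVP in the gas phase. The blind forecast of 30.0 kcal/mol for the barrier in electronic energy above the separated molecules at ωB97M-V/def2-TZVP//B3LYP-D3(BJ)/def2-SVP in the gas phase came out 7.0 kcal/mol too high.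

The same saddle point can be quoted in other kinds of energy. Counting zero-point energy, the step has a barrier of 24.3 kcal/mol in electronic energy with zero-point energy above the separated molecules at ωB97M-V/def2-TZVP//B3LYP-D3(BJ)/def2-SVP in the gas phase. Enthalpy comes next, with a barrier of 23.7 kcal/mol in enthalpy above the separated molecules at ωB97M-V/def2-TZVP//B3LYP-D3(BJ)/def2-SVP in the gas phase.

The free energy of activation is the Gibbs free energy of the saddle point minus that of the reactants in their standard state, the quantity that transition-state theory ties to a rate constant. The harmonic treatment yields a barrier of 36.4 kcal/mol in free energy (harmonic, 1 atm) above the separated molecules at ωB97M-V/def2-TZVP//B3LYP-D3(BJ)/def2-SVP in the gas phase. The treatment of the low modes after Grimme yields a barrier of 37.5 kcal/mol in free energy (low modes after Grimme, 1 atm) above the separated molecules at ωB97M-V/def2-TZVP//B3LYP-D3(BJ)/def2-SVP in the gas phase. A new choice of standard state then brings a barrier of 34.5 kcal/mol in free energy (harmonic, 1 M) above the separated molecules at ωB97M-V/def2-TZVP//B3LYP-D3(BJ)/def2-SVP in the gas phase for the harmonic case. For the low modes after Grimme, the same choice brings a barrier of 35.6 kcal/mol in free energy (low modes after Grimme, 1 M) above the separated molecules at ωB97M-V/def2-TZVP//B3LYP-D3(BJ)/def2-SVP in the gas phase.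

There remains the place where the step leads. The path ends with a -24.7 kcal/mol reaction energy in electronic energy between the minima at the two ends of the path at B3LYP-D3(BJ)/def2-SVP in the gas phase. The same path shows a -28.1 kcal/mol reaction energy in electronic energy between the minima at the two ends of the path at ωB97M-V/def2-TZVP//B3LYP-D3(BJ)/def2-SVP in the gas phase. The two sides have a -32.2 kcal/mol reaction energy in electronic energy between the separate, relaxed molecules of the two sides at ωB97M-V/def2-TZVP//B3LYP-D3(BJ)/def2-SVP in the gas phase. The blind forecast of -18.0 kcal/mol for the reaction energy in electronic energy between the separate, relaxed molecules of the two sides at ωB97M-V/def2-TZVP//B3LYP-D3(BJ)/def2-SVP in the gas phase came out 14.2 kcal/mol too high.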